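What has to change in `C/[C:8]([OH:6])=[C:1](\O)[C:7](N)=O`? C7-O6 forms, C1-C7 breaks and C8-O6 breaks, while C1-C8, drawn double in the reactant, stands as a triple bond in the product. The hydroxyl oxygen O6 leaves C8 and ends on the amide carbon C7, which in turn leaves C1. What comes out is the hydroxy alkyne `C[C:8]#[C:1]O` and the carbamic acid `N[C:7](=O)[OH:6]`. At the saddle point the reacting atoms C1, C7, O6 and C8 form a ring of four atoms.

Before any energy is quoted, a sceptic asks what kind of energy it is, where the geometries come from and what the zero is. The saddle point and the minima on both sides of it were optimised at B3LYP-D3(BJ)/def2-SVP; every other level enters as a single point on those structures. The convention is this: unless something else is named, an energy here is an electronic energy at B3LYP-D3(BJ)/def2-SVP in the gas phase, and a barrier is counted from the minimum at the reactant end of the path.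

Two things are open. What does the dispersion term do to the barrier of this step? What does a change to the other level, on the same set of structures, do to it?

On the dispersion question the answer is that at B3LYP-D3(BJ)/def2-SVP, in electronic energy, the D3(BJ) dispersion term moves the barrier, counted from the minimum at the reactant end of the path, by 0.2 kcal/mol, which counts as about the same. On the change of level, set against B3LYP-D3(BJ)/def2-SVP, ωB97M-V/def2-TZVP//B3LYP-D3(BJ)/def2-SVP lowers the barrier, counted from the minimum at the reactant end of the path, by 2.3 kcal/mol, both in electronic energy in the gas phase.

How high, then, is the barrier itself at each level? With the geometry's own level named at the start, the barrier in electronic energy above the minimum at the reactant end of the path in the gas phase, always with the saddle point and the minima on both sides as optimised at B3LYP-D3(BJ)/def2-SVP, comes to 92.6 kcal/mol at B3LYP-D3(BJ)/def2-SVP, 92.3 kcal/mol at B3LYP/def2-SVP and 90.3 kcal/mol at ωB97M-V/def2-TZVP.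

What remains to be asked is where the products lie against the reactant. The geometry's own level yields a reaction energy in electronic energy between the minima at the two ends of the path at B3LYP-D3(BJ)/def2-SVP in the gas phase that comes to 25.8 kcal/mol. With the dispersion term left out, the computed value is a reaction energy in electronic energy between the minima at the two ends of the path at B3LYP/def2-SVP//B3LYP-D3(BJ)/def2-SVP in the gas phase that comes to 22.7 kcal/mol. The third level returns a reaction energy in electronic energy between the minima at the two ends of the path at ωB97M-V/def2-TZVP//B3LYP-D3(BJ)/def2-SVP in the gas phase that comes to 24.7 kcal/mol.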